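What did the forecaster have in hand? Only drawings. The reactant `C=[C:4]([C:2]#N)[C:7](C)=[C:8](N)N`, the product `C=[C:4]=[C:7](C)[C:8](N)(N)[C:2]#N`, the bonds that change, and the method to be used. No energy, no length, no bond order. I want to walk the same road and then look at the numbers.

I read the drawings. C4 carries the cyano carbon C2 and a methylene end. C7 carries a methyl group. C8 carries two amino groups. C4-C2 breaks. C8-C2 forms. The cyano group ends up on the carbon with the two amino groups, and an allene is left at C4. The reacting atoms C2, C4, C7 and C8 close a ring of four atoms at the saddle point.

Now the forecast. The forecaster pictured the cyano carbon passing over C7 while bound to both end carbons at once. It reasoned that the two amino groups would push electron density through the carbon frame. The cyano group should, in the forecaster's view, leave readily with negative charge. The forecaster expected a charge-separated saddle point, with the positive charge spread over C8 and its two nitrogens. It reasoned that this push and pull should bring the barrier well below that of a plain shift of this kind. The forecaster thought that an ion-pair-like arrangement would still cost something without a medium around it. The forecaster argued that the product would give up its conjugated frame for an allene and a saturated carbon, so the step should run somewhat uphill. An uphill step, it reasoned, should put the saddle point on the product side. The forming bond was therefore expected to be the shorter of the two at that point.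

I turn to the calculation. Geometry comes before energy. I start with the new bond, and the optimised saddle point has C8-C2 at 2.09 Å at the transition state. The forecast of 2.05 Å for C8-C2 was 0.04 Å too short, which counts as a hit. At the far minimum the same contact stands as C8-C2 at 1.50 Å at the product end of the path.

Next the bond to the old carbon. It starts as C4-C2 at 1.44 Å at the reactant end of the path. The saddle point shows C4-C2 at 1.91 Å at the transition state. On this distance, the forecast of 2.25 Å for C4-C2 was 0.34 Å too long. Side by side, C4-C2 at the transition state, 1.91 Å, is shorter than C8-C2, 2.09 Å. The forecast that the forming bond would be the shorter of the two does not hold.

How far have the bonds come? I need a convention here: the bond orders are of Wiberg's kind, in the IAO basis and the charges are IAO charges, at B3LYP-D3(BJ)/def2-SVP. By that count, C8-C2 has covered 35% of the way to its product bond order at the transition state, and C4-C2 has covered 56% of the way to its product bond order. In the mean, the two forming and breaking bonds have made 45% of their change in bond order on average. The frame between them has a C7-C4 bond order of 1.70 and a C8-C7 bond order of 1.01. Also, the path has a single stage. As to where the saddle point lies, the blind forecast that the transition state would be late does not hold: the transition state is central.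

Only the energies remain. A word on conventions: unless something else is named, an energy here is an electronic energy at ωB97M-V/def2-TZVP on geometries from B3LYP-D3(BJ)/def2-SVP in the gas phase, and a barrier is counted from the minimum at the reactant end of the path. The two minima are linked by a reaction energy in electronic energy between the minima at the two ends of the path at ωB97M-V/def2-TZVP//B3LYP-D3(BJ)/def2-SVP in the gas phase that comes to 26.2 kcal/mol. How high is the climb? The computed path has a 77.6 kcal/mol barrier in electronic energy above the minimum at the reactant end of the path at ωB97M-V/def2-TZVP//B3LYP-D3(BJ)/def2-SVP in the gas phase. The blind forecast of 31.0 kcal/mol for the barrier in electronic energy above the minimum at the reactant end of the path at ωB97M-V/def2-TZVP//B3LYP-D3(BJ)/def2-SVP in the gas phase was 46.6 kcal/mol too low.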